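`COC(=O)C[N+:2](=[CH2:7])[O-:5].CCC[CH:1]=[CH2:3]`

What sits on the reacting atoms? C7 is a bare methylene end, double-bonded to N2. N2 carries a formal positive charge, O5 with its formal negative charge, and a methylene link to a methyl ester group. On the alkene, C1 bears a propyl chain and C3 is a bare methylene end. The reaction as drawn is `COC(=O)C[N+:2](=[CH2:7])[O-:5].CCC[CH:1]=[CH2:3]>>CCC[C@H:1]1[CH2:7][N:2](CC(=O)OC)[O:5][CH2:3]1`.

The step drawn here, read from left to right, is a 1,3-dipolar cycloaddition of a nitrone to an alkene.

Which bonds have to change? Two new bonds appear, C7-C1 and O5-C3. C7-N2 drops to a single bond, and C1-C3 drops to a single bond in the same step. The drawn product holds a five-membered ring.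

What should this cost, judged from the structures alone? The ester group should exert a mild inductive pull from one carbon away. The alkene would bring no activating substituent to the pairing. The forecaster reasoned that the dipole would have to give up conjugation before bond formation gained much. It reasoned that the two molecules would also pay for tightening into one transition state.

And what should the step release? The forecaster reasoned that two pi bonds would be traded for two new sigma bonds. It expected a strong release of energy from that exchange.

How high is the saddle point? Here the level is ωB97M-V/def2-TZVP//B3LYP-D3(BJ)/def2-SVP in the gas phase, energies are told in electronic energy and a barrier is measured from the separated molecules, save where something else is named. The calculation gives the step a barrier that comes to 12.9 kcal/mol above the separated molecules, in electronic energy at ωB97M-V/def2-TZVP//B3LYP-D3(BJ)/def2-SVP in the gas phase. The blind forecast of 13.0 kcal/mol for the barrier in electronic energy above the separated molecules at ωB97M-V/def2-TZVP//B3LYP-D3(BJ)/def2-SVP in the gas phase was 0.1 kcal/mol too high, which counts as a hit.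

Does that number stay put from one level to the next? Level after level on the same structures (the saddle point and the minima on both sides, from B3LYP-D3(BJ)/def2-SVP), the barrier in electronic energy above the separated molecules in the gas phase reads 7.7 kcal/mol at B3LYP-D3(BJ)/def2-SVP, 6.4 kcal/mol at PBE0-D3(BJ)/def2-SVP, 14.3 kcal/mol at ωB97X-D/def2-TZVP and 12.9 kcal/mol at ωB97M-V/def2-TZVP. Two shifts belong beside this row: with B3LYP-D3(BJ)/def2-SVP as the reference, PBE0-D3(BJ)/def2-SVP//B3LYP-D3(BJ)/def2-SVP gives a barrier, counted from the separated molecules, that is 1.3 kcal/mol lower, in electronic energy in the gas phase, and with B3LYP-D3(BJ)/def2-SVP as the reference, ωB97X-D/def2-TZVP//B3LYP-D3(BJ)/def2-SVP gives a barrier, counted from the separated molecules, that is 6.6 kcal/mol higher, in electronic energy in the gas phase.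

Where does the step lead? The blind forecast of -30.0 kcal/mol for the reaction energy in electronic energy between the separate, relaxed molecules of the two sides at ωB97M-V/def2-TZVP//B3LYP-D3(BJ)/def2-SVP in the gas phase was 5.8 kcal/mol too high. The path ends with a reaction energy of -26.3 kcal/mol between the minima at the two ends of the path, in electronic energy at B3LYP-D3(BJ)/def2-SVP in the gas phase. The step has a reaction energy of -32.2 kcal/mol between the minima at the two ends of the path, in electronic energy at ωB97M-V/def2-TZVP//B3LYP-D3(BJ)/def2-SVP in the gas phase. The two sides show a reaction energy of -35.8 kcal/mol between the separate, relaxed molecules of the two sides, in electronic energy at ωB97M-V/def2-TZVP//B3LYP-D3(BJ)/def2-SVP in the gas phase.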